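Look at `C[CH:1]=[CH2:9].ON[O:8][CH3:7]>>C[CH:1]([CH2:9][O:8]NO)[CH3:7]`, and start with what sits at the reacting atoms: C1 bears a methyl group and one hydrogen, and C9 is a methylene end. A class here gathers steps in which the same bonds change; in this step a carbon-carbon bond forms, a carbon-oxygen bond forms, a carbon-oxygen bond breaks and a carbon-carbon double bond becomes a single bond; its fellow members are steps that start from two molecules, from a public data set, recomputed here. Membership goes by the changing bonds and by which of them share an atom, not by what else the molecules bear; the largest member has 10 non-hydrogen atoms. What are the two molecules? The first is propene, with its double bond between C1 and C9. The second is an open chain of four non-hydrogen atoms: C7 is a methyl carbon on O8, O8 is bonded to a nitrogen, and that nitrogen bears one hydrogen and a hydroxyl group. Neither molecule carries a formal charge. Which bonds change? You can read them off the labels. C1 takes C7, and C1-C7 forms. C9 takes O8, and C9-O8 forms. C7-O8 breaks, and C1-C9 drops to a single bond, all in the same step. What do the reacting atoms make at the saddle point? There, C1, C9, O8 and C7 form a ring of four atoms. And what is new in the product? C1 now bears two methyl groups, one hydrogen and C9, while C9 now bears O8. Both barriers are electronic energies in the gas phase, counted from the separated molecules, on geometries from B3LYP-D3(BJ)/def2-SVP. Between B3LYP/def2-SVP and B3LYP-D3(BJ)/def2-SVP this step's barrier moves by -5.1 kcal/mol: from 74.7 kcal/mol to 69.6 kcal/mol. That move has a median of -6.4 kcal/mol in its class (179 steps computed alike) and runs from -8.1 kcal/mol to -5.2 kcal/mol in eight of ten: this step lies over the upper end of that span. For a next step of this class computed alike, add the class's median to its barrier at B3LYP/def2-SVP and allow 1.7 kcal/mol either way for the barrier at B3LYP-D3(BJ)/def2-SVP: it held in eight of ten or more of these steps. Left as it stands, this step's 74.7 kcal/mol at B3LYP/def2-SVP lies 5.1 kcal/mol from its barrier at B3LYP-D3(BJ)/def2-SVP; once the median is added the distance is 1.3 kcal/mol (the sum: 68.3 kcal/mol): within the allowance; the allowance is the greater distance from the median to an end of the span, so a step past the end nearer the median may still lie within it. This step belongs to the 179 steps counted.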